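Start with the groups on the reacting atoms in `Clc1ccc([C:1]#[N+:8][S-:4])cc1.C[CH:7]=[CH2:2]>>C[C@@H:7]1[S:4][N:8]=[C:1](c2ccc(Cl)cc2)[CH2:2]1`. As drawn, from left to right, this step is a 1,3-dipolar cycloaddition of a nitrile sulfide to an alkene. The left-hand partner is `[S-:4][N+:8]#[C:1]c1ccc(Cl)cc1`: a chain of three atoms, C1, N8 and S4, with a formal plus charge on N8 and a formal minus charge on S4. C1 carries a benzene ring, and that ring has a chlorine atom para to C1. S4 is the end of the chain and carries nothing further. The other partner is propene, `[CH2:2]=[CH:7]C`. C2 is its methylene end, with two hydrogens; C7 carries one hydrogen and the methyl group. The product, `C[C@H:7]1[CH2:2][C:1](c2ccc(Cl)cc2)=[N:8][S:4]1`, is a single molecule with a five-membered ring made of S4, N8, C1, C2 and C7. Two bonds form: C1-C2 joins the carbon bearing the aryl ring to the methylene end, and S4-C7 joins the sulfur to the carbon bearing the methyl group. No bond is gone outright. C1-N8, drawn triple on the left, is drawn double on the right, and C2-C7 drops to a single bond. The formal charges on N8 and S4 are gone from the drawing. C7 is now a stereocentre, drawn as one configuration. The energies are electronic, in the gas phase; reaction energies are differences between the separate, relaxed molecules of the two sides; the geometries come from B3LYP-D3(BJ)/def2-SVP and stay the same at both levels. The reaction energy of this step is -45.7 kcal/mol at B3LYP-D3(BJ)/def2-SVP, -53.4 kcal/mol at ωB97M-V/def2-TZVP: the reaction energy shifts by -7.7 kcal/mol. Over 792 counted steps of this class, the median shift is -7.6 kcal/mol, with eight of ten between -9.4 kcal/mol and -6.3 kcal/mol; this step is among those counted and lies inside that span. With a further step of this class in hand, its reaction energy at B3LYP-D3(BJ)/def2-SVP less 7.6 kcal/mol stands for the one at ωB97M-V/def2-TZVP, allowing 1.8 kcal/mol, that span's farthest reach from its median; the margin tells how well the one level can stand in for the other in this class, not how accurate either is. Applied to this step, the rule turns -45.7 kcal/mol into -53.3 kcal/mol (less 7.6 kcal/mol), against -53.4 kcal/mol at ωB97M-V/def2-TZVP; the difference, 0.1 kcal/mol, is inside the margin.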